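The drawn step, `C[n:7]1[n:9][n:8][c:2](-c2ccc(-c3ccc(Br)cc3)cc2)[n:6]1>>C[N-:7][N+:6]#[C:2]c1ccc(-c2ccc(Br)cc2)cc1.[N:9]#[N:8]`, places a methyl group on N7 and a biaryl group with a terminal bromine on C2, whereas N8 and N9 carry no substituent. The reactant holds a ring of five atoms, four of them nitrogen. Two bonds break, C2-N8 and N7-N9. N8 and N9 leave as dinitrogen, and the chain of N7, N6 and C2 remains with both of its groups. The step drawn here, read from left to right, is a loss of dinitrogen from a 2,5-disubstituted tetrazole to a nitrile imine.

The forecaster reasoned that the ring would have to surrender its cyclic stabilization on the way to the saddle point. It expected the biaryl group to conjugate with the developing dipole and to ease the barrier. It thought that the methyl group on N7 should help as a mild donor to the anionic nitrogen end, which is probably mistaken, since acceptors rather than donors stabilize that end. The forecaster judged that the strong triple bond of dinitrogen would supply the driving force. It argued that a charge-separated product would be costly, and it concluded that the dinitrogen bond would not compensate for that cost and the lost stabilization. The step should therefore stay uphill in electronic energy.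

Through what comes next the saddle point stays one and the same; only the kind of energy quoted for it changes. For the numbers that follow, unless something else is named, an energy here is an electronic energy at ωB97M-V/def2-TZVP on geometries from B3LYP-D3(BJ)/def2-SVP in the gas phase, and a barrier is counted from the reactant at its lowest located minimum. In the calculation, the ladder of kinds of energy starts at a barrier in electronic energy above the reactant at its lowest located minimum at ωB97M-V/def2-TZVP//B3LYP-D3(BJ)/def2-SVP in the gas phase that comes to 52.0 kcal/mol. The blind forecast of 42.0 kcal/mol for the barrier in electronic energy above the reactant at its lowest located minimum at ωB97M-V/def2-TZVP//B3LYP-D3(BJ)/def2-SVP in the gas phase lies 10.0 kcal/mol under the calculated value. Zero-point energy brings the next rung, a barrier in electronic energy with zero-point energy above the reactant at its lowest located minimum at ωB97M-V/def2-TZVP//B3LYP-D3(BJ)/def2-SVP in the gas phase that comes to 48.2 kcal/mol.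

The enthalpy of activation is the enthalpy difference between the saddle point and the reactant, with the zero-point energy, the thermal energy and the pressure-volume term all included beside the electronic energy. On that footing the calculation places a barrier in enthalpy above the reactant at its lowest located minimum at ωB97M-V/def2-TZVP//B3LYP-D3(BJ)/def2-SVP in the gas phase that comes to 48.9 kcal/mol. Free energy is the next rung, with a barrier in free energy (harmonic, 1 atm) above the reactant at its lowest located minimum at ωB97M-V/def2-TZVP//B3LYP-D3(BJ)/def2-SVP in the gas phase that comes to 47.2 kcal/mol. Going from electronic energy to free energy (harmonic, 1 atm) at B3LYP-D3(BJ)/def2-SVP in the gas phase lowers the barrier, counted from the reactant at its lowest located minimum, by 4.8 kcal/mol. Low modes receive their own treatment in the next figure, a barrier in free energy (low modes after Grimme, 1 atm) above the reactant at its lowest located minimum at ωB97M-V/def2-TZVP//B3LYP-D3(BJ)/def2-SVP in the gas phase that comes to 47.4 kcal/mol. Changing the standard state yields a barrier in free energy (harmonic, 1 M) above the reactant at its lowest located minimum at ωB97M-V/def2-TZVP//B3LYP-D3(BJ)/def2-SVP in the gas phase that comes to 47.2 kcal/mol, and the low-mode treatment yields a barrier in free energy (low modes after Grimme, 1 M) above the reactant at its lowest located minimum at ωB97M-V/def2-TZVP//B3LYP-D3(BJ)/def2-SVP in the gas phase that comes to 47.4 kcal/mol.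

The path ends at a reaction energy in electronic energy between the minima at the two ends of the path at ωB97M-V/def2-TZVP//B3LYP-D3(BJ)/def2-SVP in the gas phase that comes to 27.2 kcal/mol. The same two minima show a reaction energy in electronic energy between the minima at the two ends of the path at B3LYP-D3(BJ)/def2-SVP in the gas phase that comes to 25.4 kcal/mol. The separate molecules show a reaction energy in electronic energy between the separate, relaxed molecules of the two sides at ωB97M-V/def2-TZVP//B3LYP-D3(BJ)/def2-SVP in the gas phase that comes to 28.7 kcal/mol. The blind forecast of 20.0 kcal/mol for the reaction energy in electronic energy between the separate, relaxed molecules of the two sides at ωB97M-V/def2-TZVP//B3LYP-D3(BJ)/def2-SVP in the gas phase lies 8.7 kcal/mol under the calculated value.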